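`N#CC/[CH:5]=[CH:2]/[CH2:6][B:7](Cl)Cl>>N#CC[C@H:5]([CH:2]=[CH2:6])[B:7](Cl)Cl`

`Cl[B:7](Cl)[CH2:6]/[CH:2]=[CH:5]/c1ccncc1>>Cl[B:7](Cl)[C@@H:5](c1ccncc1)[CH:2]=[CH2:6]`

The two reactions drawn here belong to one class: read from left to right, each is a 1,3-borotropic shift of an allylboron compound.

Both reactions share one reacting frame: a boron atom, B7, bearing two chlorine atoms and attached to the methylene carbon C6, which is joined to C2, while C2 and C5 are linked by a double bond. In each reaction the new bond B7-C5 forms and B7-C6 breaks, so the boron ends up at the opposite end of the three-carbon unit. C6-C2 rises to a double bond and C2-C5 drops to a single bond. The two chlorine atoms stay on B7 throughout. The cyanomethyl member bears on C5 a methylene carbon with a cyano group attached to it. The 4-pyridyl member bears on C5 a pyridine ring, attached through the ring carbon opposite the ring nitrogen. That one group is the entire difference between the members, and it sits directly on C5, an atom that gains a bond to boron. Each product has C5 bonded to hydrogen, to B7, to the group and to C2, which makes C5 a stereocentre. C2 and C6 form a vinyl unit in each product, with C6 as its terminal methylene.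

No lower barrier is named where the two lie within 1.0 kcal/mol; all barriers here are electronic energies in the gas phase; a barrier means, for both members, the height above the reactant at its lowest located minimum; no structure is optimised anew for either level: the geometries are those of B3LYP-D3(BJ)/def2-SVP.

At B3LYP/def2-SVP one finds a barrier of 27.1 kcal/mol for the cyanomethyl member and of 28.6 kcal/mol for the 4-pyridyl member, a gap of 1.5 kcal/mol with the cyanomethyl member as the lower.

The cyanomethyl member's barrier stands at 24.7 kcal/mol and the 4-pyridyl member's at 26.0 kcal/mol at B3LYP-D3(BJ)/def2-SVP; between the two lies a gap of 1.3 kcal/mol, the cyanomethyl member being the lower.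

With the change of level the cyanomethyl member's barrier moves by -2.4 kcal/mol and the 4-pyridyl member's by -2.6 kcal/mol: the gap (the 4-pyridyl member's barrier less the cyanomethyl member's) goes from +1.5 kcal/mol to +1.3 kcal/mol and so moves by 0.2 kcal/mol.

Among 130 counted pairs that 95 reactions of the class form, the median size of a barrier's move is 2.5 kcal/mol, that of a gap's move 0.6 kcal/mol; 1.1 kcal/mol or less is the move of eight gaps in ten; counted over the 90 pairs whose gap is called at B3LYP/def2-SVP: the same order at B3LYP-D3(BJ)/def2-SVP in 83, the other order in none, too close to call in 7; the count takes in this pair too.

Should a further pair of this class come up, take the gap at B3LYP/def2-SVP as the estimate of the gap at B3LYP-D3(BJ)/def2-SVP, usually to within 1.1 kcal/mol; the barriers themselves move at least twice as far: 2.5 kcal/mol in the median against 0.6 kcal/mol; none of these numbers says how accurate either level is.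

This pair's own move of the gap, 0.2 kcal/mol, lies within the 1.1 kcal/mol that covers eight cases of ten; the order of the two holds, with the cyanomethyl member the lower at B3LYP/def2-SVP as at B3LYP-D3(BJ)/def2-SVP.

How often such an estimate holds was counted on some computed cases of the class; for further cases it may hold less often.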